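How far apart do two kinds of calculation put the barrier of a step like this one, and what do I allow for on a next step of its kind?

Start with the groups on the reacting atoms, in the reaction `C[C:1](C)=[C:4](N)O[CH:7]=[O:2]>>C[C:1]1(C)[O:2][CH:7]2O[C:4]21N`. A class here gathers steps in which the same bonds change; in this step a carbon-carbon bond forms, a carbon-oxygen bond forms, a carbon-carbon double bond becomes a single bond and a carbon-oxygen double bond becomes a single bond; its fellow members are steps that start from one molecule, from a public data set, recomputed here. For the class it counts which bonds change and which of them share an atom, nothing else in the molecule; no member has more than 9 non-hydrogen atoms.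

In the reactant, C1 bears two methyl groups and is double-bonded to C4. C4 bears an amino group and an ester oxygen, and that oxygen links it to C7. C7 is a formyl carbon: it bears one hydrogen and is double-bonded to O2. The molecule has no ring; it is the formate ester of an enol.

Two bonds form, C4-C7 and C1-O2. C4-C1 drops to a single bond, and C7-O2 drops to a single bond. At the saddle point, the reacting atoms form a ring of four atoms.

The product is bicyclic. Its new four-membered ring holds C1, O2, C7 and C4, and the new bond C4-C7 is shared with a three-membered ring through the former ester oxygen. C1 now bears O2 beside its two methyl groups, and C4 bears C7 beside its amino group.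

Counted from the minimum at the reactant end of the path: electronic energies, gas phase, geometries from B3LYP-D3(BJ)/def2-SVP throughout. From B3LYP-D3(BJ)/def2-SVP to ωB97M-V/def2-TZVP this step's barrier goes from 76.8 kcal/mol to 74.9 kcal/mol: by -1.9 kcal/mol. Among the 118 steps of its class computed alike the median move is -2.7 kcal/mol; between -4.7 kcal/mol and -1.2 kcal/mol lie eight of ten: this step lies inside that span. The barrier at ωB97M-V/def2-TZVP of a next step computed alike is estimated by its barrier at B3LYP-D3(BJ)/def2-SVP with the class's median added, give or take 2.0 kcal/mol: of the steps counted, eight of ten or more bear that out. Left as it stands, this step's 76.8 kcal/mol at B3LYP-D3(BJ)/def2-SVP lies 1.9 kcal/mol from its barrier at ωB97M-V/def2-TZVP; the class's median added gives a sum of 74.1 kcal/mol, 0.8 kcal/mol away: within the allowance. This step belongs to the 118 steps counted.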